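Which bonds change in this step, and what stands on each side of it?

Start with the groups as drawn in `C[C:6]1=[CH:5][CH2:13][CH2:4][CH:2]=[C:1]1c1ccncc1.Cl[C:9]#[CH:11]>>C[c:6]1[cH:5][cH:13][cH:4][cH:2][c:1]1-c1ccncc1.Cl[CH:9]=[CH2:11]`. On the left, C13 and C4 are neighbouring methylene carbons of a six-membered ring, and neither bears a substituent. Next to them stand C5 and C2, each with one hydrogen. C5 is bonded to C6, which bears a methyl group. C2 is bonded to C1, which bears a pyridine ring, attached through the carbon opposite its nitrogen. The other molecule on the left is chloroethyne: C9 bears the chlorine, C11 bears one hydrogen, and C11-C9 is the triple bond.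

As drawn, from left to right, this step is a transfer of two hydrogens from a cyclohexadiene to an alkyne, drawn as one step.

In the ring on the left, C6-C5 and C2-C1 are the two double bonds, linked through C1-C6. On the right stand two molecules. One is a benzene ring with the methyl group on C6 and the pyridine ring on the adjacent C1. The other is chloroethene, in which C11-C9 is a double bond. Two bonds are gone, H13-C13 and C4-H4, and two are new, H13-C11 and H4-C9. H13 passes from C13 to C11, and H4 passes from C4 to C9. C13 and C4 each end with one hydrogen. C9 ends with the chlorine and the former H4, and C11 with two hydrogens. In the new benzene ring, C13-C4, C13-C5, C4-C2 and C1-C6 gain double-bond character, while C2-C1 and C6-C5 give up double-bond character.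

Both levels are run on one set of geometries, from B3LYP-D3(BJ)/def2-SVP; the energies are electronic, in the gas phase; reaction energies are differences between the separate, relaxed molecules of the two sides. This step's reaction energy reads -55.7 kcal/mol at M06-2X/def2-TZVP and -56.4 kcal/mol at ωB97M-V/def2-TZVP; that is a shift of -0.7 kcal/mol. Among the 46 steps counted for this class, the shift has its median at -0.8 kcal/mol; -1.2 kcal/mol to -0.2 kcal/mol holds eight of ten; among those counted, this step lies inside that span. On a further step of the class, take 0.8 kcal/mol off its reaction energy at M06-2X/def2-TZVP to estimate the one at ωB97M-V/def2-TZVP, allowing 0.6 kcal/mol, that span's farthest reach from its median; the margin tells how well the one level can stand in for the other in this class, not how accurate either is; a margin of more than half the median (0.6 kcal/mol on 0.8 kcal/mol) leaves the sign of the shift settled in eight cases of ten and its size open between -1.2 kcal/mol and -0.2 kcal/mol: what carries over is which way, not how far. Applied to this step, the rule turns -55.7 kcal/mol into -56.5 kcal/mol (less 0.8 kcal/mol), against -56.4 kcal/mol at ωB97M-V/def2-TZVP; the difference, 0.1 kcal/mol, is inside the margin; the rule aside, 0.7 kcal/mol separates the value at M06-2X/def2-TZVP from the value at ωB97M-V/def2-TZVP.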